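Each reacting atom carries its groups in plain view in the drawing: `C[C:4](=[O:7])[CH:1]=[C:3]=[O:8].C[C:2](c1ccc([N+](=O)[O-])cc1)=[O:6]>>C[C:4]1=[CH:1][C:3](=[O:8])[O:6][C@:2](C)(c2ccc([N+](=O)[O-])cc2)[O:7]1`. As drawn, from left to right, this step is a [4+2] cycloaddition of an alpha-oxoketene with a carbonyl compound to a 1,3-dioxin-4-one.

In the oxoketene, C3 is the central ketene carbon. It is double-bonded to C1 and to O8 and carries no other group. C1 bears one hydrogen and, next to it, an acetyl group, in which C4 holds a methyl group and the carbonyl oxygen O7. The chain O7, C4, C1, C3 therefore runs from the acetyl oxygen to the ketene carbon, with a double bond at each end: O7-C4 at one, C1-C3 at the other.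

The partner is a ketone. Its carbonyl carbon C2 bears a methyl group and a phenyl ring, and that ring carries a nitro group para to C2. Its carbonyl oxygen is O6.

Two bonds form, and each joins one molecule to the other. The acetyl oxygen bonds to the ketone carbon, and O7-C2 is the new bond there. The ketone oxygen bonds to the ketene carbon, and C3-O6 is the other new bond. O7-C4 drops to a single bond, C1-C3 drops to a single bond, and C2-O6 drops to a single bond. C4-C1 rises to a double bond.

The new ring has six members: O7, C2, O6, C3, C1 and C4. C2 now bears two ring oxygens, its methyl group and the nitrophenyl ring, and it is drawn as a stereocentre of one configuration. C3 bears O8 as the carbonyl oxygen of the ring.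

Geometries from B3LYP-D3(BJ)/def2-SVP; on them electronic energies in the gas phase, barriers from the complex of the two partners. Counted from the separated molecules this step's barrier at M06-2X/def2-TZVP is 5.5 kcal/mol: the two first bind to a complex 7.3 kcal/mol below them, and it is from that complex that the climb to the saddle point starts; so the barriers here count from it. -1.4 kcal/mol: by so much this step's barrier moves from M06-2X/def2-TZVP, 12.8 kcal/mol, to ωB97M-V/def2-TZVP, 11.4 kcal/mol. Over 248 steps of the class, computed alike, that change has a median of -1.1 kcal/mol; its middle eight tenths run from -1.5 kcal/mol to -0.7 kcal/mol: this step lies inside that span. For a next step of this class computed alike: add the class's median to the barrier at M06-2X/def2-TZVP and allow for 0.4 kcal/mol: in eight of ten or more of these steps the sum lay that near the barrier at ωB97M-V/def2-TZVP. On this step itself 12.8 kcal/mol with the median added gives 11.7 kcal/mol, 0.3 kcal/mol from the 11.4 kcal/mol at ωB97M-V/def2-TZVP: within that allowance; taken as it is, the barrier at M06-2X/def2-TZVP misses that at ωB97M-V/def2-TZVP by 1.4 kcal/mol; this step is itself among the 248 steps counted.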